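The forecaster could see the drawn structures, the list of bonds that change, and the level and medium of the calculation. It could see no energy, no length and no bond order. The reaction as drawn is `C=N[CH:4]([O:1]C[C:7](N)=[CH2:5])[CH3:9]>>C=N[CH:4]=[CH2:9].N[C:7]1([CH3:5])C[O:1]1`.

What do the structures show? In the reactant `C=N[CH:4]([CH3:9])[O:1]C[C:7](=[CH2:5])N`, O1 links C4 to a methylene group, and that methylene group is bonded to C7. C4 also carries the methyl carbon C9 and the imine nitrogen. C7 bears the amino group and is doubly bonded to the terminal carbon C5. In the step, H9-C9 breaks and C5-H9 forms, O1-C4 breaks and C7-O1 forms. The drawn C4-C9 bond rises to a double bond, and C7-C5 drops to a single bond. One fragment leaves as `C=CN=C`. The other is `[CH3:5][C:7]1(N)C[O:1]1`, in which O1, C7 and the methylene carbon make a ring of three atoms. At the saddle point the reacting atoms form a ring of six atoms.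

How high did the forecaster expect the barrier to be? The forecaster reasoned that a carbon-oxygen single bond and a carbon-hydrogen bond would have to be given up in one motion, and it thought this costly. It expected a further price for building the small ring and for saturating C5. The forecaster thought that the amino group on C7 would help the hydrogen on its way to C5, and that the imine at C4 would help the new double bond. Even with that help, a costly passage was expected.

What look did it expect of the transition state? The forecaster reasoned that the hydrogen shift and the carbon-oxygen cleavage would be coupled. The forecaster judged that the products would lie above the reactant, so it expected a saddle point close to the products. The forecaster pictured the migrating hydrogen on its way to the terminal carbon, and it expected the breaking carbon-oxygen bond to be stretched.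

Now to the calculation, beginning with the geometry of the hydrogen transfer. The starting structure has H9-C9 at 1.10 Å at the reactant end of the path. The optimised saddle point shows H9-C9 at 1.40 Å at the transition state, and the forecast of 1.40 Å for H9-C9 was exactly right, which counts as a hit. On the receiving side it has C5-H9 at 1.40 Å.

Where does the oxygen stand? At the start, the calculation puts O1-C4 at 1.42 Å at the reactant end of the path. The saddle point has O1-C4 at 2.32 Å at the transition state. As to this distance, the forecast of 2.05 Å for O1-C4 was 0.27 Å too short. The ring-closing contact appears as C7-O1 at 2.27 Å.

How far has each bond come? Here by bond order is meant the Wiberg bond order in the IAO basis, by charge the IAO charge. For the two bonds to hydrogen, H9-C9 stands at 55% of its change in bond order at the transition state, and C5-H9 stands at 46% of its change in bond order. For the two bonds to oxygen, O1-C4 stands at 78% of its change in bond order, and C7-O1 stands at 16% of its change in bond order. O1-C4 is further along than C7-O1 at the transition state. The charges on the oxygen are O1 with a charge of -0.41 e at the reactant end of the path and O1 with a charge of -0.69 e at the transition state.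

Which motion carries the system over the top? The saddle point has a single imaginary frequency of 1424i cm-1. Within that mode, H9-C9 makes up 50% of the stretching of the four forming and breaking bonds in the imaginary mode, and C5-H9 makes up 50% of the stretching of the four forming and breaking bonds in the imaginary mode. On the course as a whole, the path runs in two stages through a single transition state, with no minimum between them, and along the path O1-C4 changes before C7-O1.

Where on the way does the saddle point lie? In the computed bond orders, the four forming and breaking bonds have made 48% of their change in bond order on average at the transition state. The blind forecast that the transition state would be late does not hold: the saddle point is central.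

What does the passage cost? For the energies, barriers are counted from the minimum at the reactant end of the path; unless something else is named they are given in electronic energy, in the gas phase, at B3LYP-D3(BJ)/def2-SVP. The climb comes out as a barrier in electronic energy above the minimum at the reactant end of the path at B3LYP-D3(BJ)/def2-SVP in the gas phase that comes to 68.2 kcal/mol. On this last item, the blind forecast of 50.0 kcal/mol for the barrier in electronic energy above the minimum at the reactant end of the path at B3LYP-D3(BJ)/def2-SVP in the gas phase was 18.2 kcal/mol too low. B3LYP-D3(BJ)/def2-SVP puts this step's barrier too low: on the same geometries ωB97M-V/def2-TZVP gives 77.7 kcal/mol.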